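`COc1ccc(C(N)=O)cc1NC(=O)c1cs[c:1]([CH:6]2[CH2:2][CH2:4][N:3]([C:5](C#Cc3ccccc3)=[O:7])[CH2:8][CH2:9]2)n1`

Look first at the rings. A benzene ring bearing a methoxy group and a primary carboxamide is tied through an amide link to a thiazole, and the thiazole holds a piperidine ring through the C1-C6 bond. N3 of the piperidine bears an acyl group whose carbonyl carbon C5 runs through an alkyne to a phenyl ring. `COc1ccc(C(N)=O)cc1NC(=O)c1cs[c:1]([CH:6]2[CH2:2][CH2:4][N:3]([C:5](C#Cc3ccccc3)=[O:7])[CH2:8][CH2:9]2)n1` The moving atoms are C9-C8-N3-C4-C2-C6, the whole piperidine ring. You asked: how much does it cost this ring to leave its chair? The motion is a piperidine ring moving out of its chair. Around that ring, N3 carries the acyl group and C6 carries the thiazole. The chair is the one in which C1 on C6 is axial. Both geometries and energies were produced by OrbMol v2, which is a neural network potential.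

The forecaster, given only the drawing and the motion, began from the cost of twisting a cyclohexane-like chair into a twist-boat. It then weighed N3: the propynoyl amide held that nitrogen almost flat, with its lone pair delocalised into the carbonyl bearing O7, and this was taken to ease torsion around C8-N3 and C4-N3 and soften the ring a little. The slim alkynyl arm was judged to add little pressure, and the mild contact of O7 with neighbouring ring hydrogens was judged to change little along the path. The feature that counted for more was the thiazole, which in the starting chair sat axial at C6 against the axial hydrogens on C8 and C4. Leaving the chair was expected to let that ring swing to a pseudo-equatorial place and shed those contacts, leaving the start above an ordinary chair and pulling both barrier and end point down relative to it. The anilide arm was treated as a spectator. The forecaster therefore settled on a barrier a little under the cyclohexane figure and an end point somewhat above the start.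

The calculation begins with the shape of the path. A chair lies at the start and a boat-like form at the end. The total pucker of the ring moves from 0.53 Å through 0.60 Å at the saddle point to 0.75 Å. Counting starts at the starting minimum, with gas-phase electronic energy. From there the ring makes a climb of 5.6 kcal/mol to the saddle point. The path began from one initial conformer. The guess for the barrier, 9.5 kcal/mol, came out 3.9 kcal/mol too high. The forecaster's picture of the amide can be held against the calculated geometry. At the transition state the total of the bond angles around N3 comes to 360°; it is about 355° in the chair and about 360° in the boat-like form. At the saddle point the departure from flat about N3-C5 comes to about 5°. The end of the step comes next. The step ends 3.8 kcal/mol below its start. On end minus start the forecaster gave 3.5 kcal/mol, which is 7.3 kcal/mol too high. The ring in the boat-like form faces a return barrier of 9.4 kcal/mol. The potential aims to copy ωB97M-V with def2-TZVPD. Your answer, then, is that climb from this chair alone. The other chair lies beyond this step and was not computed. A chair with an axial group need not be the lower of the ring's two chairs.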